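Let us put the two molecules on the board and read them as drawn. The diene is `Cl[C:6]([CH:5]=[CH2:4])=[CH2:1]`: a chlorine sits on C6, an inner carbon of the four-carbon chain, and both ends, C1 and C4, are plain methylene groups. C5 carries one hydrogen and nothing else. The other partner is `C[C:7]([N+](=O)[O-])=[CH2:9]`: C7 carries both a methyl group and a nitro group, and C9 is again a methylene end.

In the product `C[C@@:7]1([N+](=O)[O-])[CH2:1][C:6](Cl)=[CH:5][CH2:4][CH2:9]1` we see what has to happen. C4-C9 forms and C1-C7 forms, so a six-membered carbon ring closes. C5-C6 rises to a double bond, with the chlorine still on C6. C4-C5 drops to a single bond, C6-C1 drops to a single bond, and C9-C7 drops to a single bond. C7 ends up with four different neighbours, the methyl group, the nitro group, C1 and C9, so it is a stereocentre. At the saddle point the reacting atoms form a ring of six atoms, and the approach we have located is the endo one.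

Now we need an energy, and with it a convention: what follows is electronic energy at B3LYP-D3(BJ)/def2-SVP in the gas phase wherever nothing else is named, with each barrier counted from the separated molecules. The saddle point and the minima on both sides were optimised at that level; every other level is a single point on those same structures.

So what do we want to know? How high is the barrier at the geometry's own level? What does each other level give for it? And how much energy does the ring closure release at each?

For the barrier, on the geometries optimised at B3LYP-D3(BJ)/def2-SVP, the saddle point's and those of the minima on both sides, the barrier in electronic energy above the separated molecules in the gas phase comes to 11.5 kcal/mol at B3LYP-D3(BJ)/def2-SVP, 21.9 kcal/mol at B3LYP/def2-SVP, 10.1 kcal/mol at PBE0-D3(BJ)/def2-SVP, 18.6 kcal/mol at ωB97M-V/def2-TZVP, 17.6 kcal/mol at ωB97X-D/6-311+G(d,p) and 19.7 kcal/mol at ωB97X-D/def2-TZVP.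

Next the reaction energies, in the same order of levels. At the geometry's own level we get a -49.5 kcal/mol reaction energy in electronic energy between the separate, relaxed molecules of the two sides at B3LYP-D3(BJ)/def2-SVP in the gas phase. Next on our list stands a -41.0 kcal/mol reaction energy in electronic energy between the separate, relaxed molecules of the two sides at B3LYP/def2-SVP//B3LYP-D3(BJ)/def2-SVP in the gas phase. Then comes a -59.6 kcal/mol reaction energy in electronic energy between the separate, relaxed molecules of the two sides at PBE0-D3(BJ)/def2-SVP//B3LYP-D3(BJ)/def2-SVP in the gas phase. After that we write down a -50.5 kcal/mol reaction energy in electronic energy between the separate, relaxed molecules of the two sides at ωB97M-V/def2-TZVP//B3LYP-D3(BJ)/def2-SVP in the gas phase. The remaining pair share a name and differ in basis set: one has a -52.4 kcal/mol reaction energy in electronic energy between the separate, relaxed molecules of the two sides at ωB97X-D/6-311+G(d,p)//B3LYP-D3(BJ)/def2-SVP in the gas phase, the other a -49.8 kcal/mol reaction energy in electronic energy between the separate, relaxed molecules of the two sides at ωB97X-D/def2-TZVP//B3LYP-D3(BJ)/def2-SVP in the gas phase.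

Now we go back to the barrier and write each shift next to its level. Set against B3LYP-D3(BJ)/def2-SVP, B3LYP/def2-SVP//B3LYP-D3(BJ)/def2-SVP raises the barrier, counted from the separated molecules, by 10.3 kcal/mol, both in electronic energy in the gas phase. Set against B3LYP-D3(BJ)/def2-SVP, PBE0-D3(BJ)/def2-SVP//B3LYP-D3(BJ)/def2-SVP lowers the barrier, counted from the separated molecules, by 1.5 kcal/mol, both in electronic energy in the gas phase. Set against B3LYP-D3(BJ)/def2-SVP, ωB97M-V/def2-TZVP//B3LYP-D3(BJ)/def2-SVP raises the barrier, counted from the separated molecules, by 7.1 kcal/mol, both in electronic energy in the gas phase. For the pair at the end of our list, set against B3LYP-D3(BJ)/def2-SVP, ωB97X-D/6-311+G(d,p)//B3LYP-D3(BJ)/def2-SVP raises the barrier, counted from the separated molecules, by 6.0 kcal/mol, both in electronic energy in the gas phase. And finally, set against B3LYP-D3(BJ)/def2-SVP, ωB97X-D/def2-TZVP//B3LYP-D3(BJ)/def2-SVP raises the barrier, counted from the separated molecules, by 8.2 kcal/mol, both in electronic energy in the gas phase.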